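The forecaster thought at the sight of `CC[C:5]#[N+:8][O-:4].C[C:3]#[C:6]CO>>CC[c:5]1[n:8][o:4][c:6](CO)[c:3]1C` that both new bonds would be built in one transition state. The step drawn here, read from left to right, is a 1,3-dipolar cycloaddition of a nitrile oxide to an alkyne. Partner A is `CC[C:5]#[N+:8][O-:4]`, which bears O4, C5 and N8, and partner B is `C[C:3]#[C:6]CO`, which bears C3 and C6. As drawn, C5 carries an ethyl group, C3 a methyl group and C6 a hydroxymethyl group. Partner A has a formal positive charge on N8 and a formal negative charge on O4, and a triple bond joins C3 to C6 in partner B. C5-C3 and O4-C6 are the two bonds that form, so the product holds a five-membered ring of C5, N8, O4, C6 and C3.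

The forecaster reasoned that the step should be strongly exothermic because two pi bonds would be traded for two sigma bonds and a new ring. It expected a moderate barrier because both partners were closed-shell and the alkyne unactivated. The forecaster expected the ethyl and methyl groups to slow the step slightly. The forecaster reasoned that these groups would supply only weak electron donation. The forecaster assumed that the hydroxymethyl group would be a spectator. The forecaster thought that its inductive pull would be weak at most. The forecaster reasoned that a free energy for two molecules joining would also carry the loss of translational and rotational entropy.

The forecaster judged that the carbon-carbon bond should be the shorter of the two forming bonds at the transition state. It reasoned that C5 would be the better-overlapping terminus, and mistook C5 for the more nucleophilic end, which in a nitrile oxide is the oxygen. Strong exothermicity should place the transition state early, with both forming bonds still long. The forecaster pictured an alkyne only slightly bent and a dipole only slightly kinked.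

The calculation can now be taken item by item, geometry before energy. The path has a single stage. Take the carbon-carbon contact. The optimised structure has C5-C3 at 2.20 Å at the transition state. The forecast of 2.20 Å for C5-C3 was exactly right, which counts as a hit. On the oxygen side stands O4-C6 at 2.43 Å; the forecast of 2.35 Å for O4-C6 was 0.08 Å too short, which counts as a hit. The closed ring has C5-C3 at 1.44 Å at the product end of the path and O4-C6 at 1.35 Å.

The electronic side comes next. The charges are IAO charges and the bond orders are of Wiberg's kind, in the IAO basis, at B3LYP-D3(BJ)/def2-SVP. In those terms, the bond order of C5-C3 at the transition state, 0.28, is larger than that of O4-C6, 0.18. C5-C3 stands at 23% of its change in bond order at the transition state, and O4-C6 stands at 16% of its change in bond order. The two forming bonds have made 20% of their change in bond order on average, and the calculation assigns a synchronicity of 0.81 at the transition state. The bonds already present in the partners appear as N8-O4 with a bond order of 1.37 at the transition state, C5-N8 with a bond order of 2.14 and C3-C6 with a bond order of 2.52. Charges complete this side of the account. O4 has a charge of -0.38 e on O4 at the reactant end of the path, then a charge of -0.36 e on O4 at the transition state. C6 has a charge of -0.07 e on C6 at the reactant end of the path, then a charge of -0.02 e on C6 at the transition state.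

Now the position of the saddle point along the path. The blind forecast that the transition state would be early holds: the transition state is early.

The remaining question is how high the step stands, and the frontier orbitals and deformation costs of the partners lead up to it. The setting, unless another is named: free energy (low modes after Grimme, 1 atm), ωB97M-V/def2-TZVP//B3LYP-D3(BJ)/def2-SVP, the gas phase, with a barrier measured from the separated molecules. For the step as a whole, the calculation arrives at a -62.9 kcal/mol reaction energy between the separate, relaxed molecules of the two sides, in free energy (low modes after Grimme, 1 atm) at ωB97M-V/def2-TZVP//B3LYP-D3(BJ)/def2-SVP in the gas phase. Partner A has the HOMO of partner A at -6.8 eV at B3LYP-D3(BJ)/def2-SVP and the LUMO of partner A at 0.6 eV at B3LYP-D3(BJ)/def2-SVP. Partner B has the HOMO of partner B at -7.0 eV at B3LYP-D3(BJ)/def2-SVP and the LUMO of partner B at 0.7 eV at B3LYP-D3(BJ)/def2-SVP. Across the two partners, the gap from the HOMO of partner A to the LUMO of partner B at B3LYP-D3(BJ)/def2-SVP, 7.5 eV, and the gap from the HOMO of partner B to the LUMO of partner A at B3LYP-D3(BJ)/def2-SVP, 7.5 eV, are about the same. Deforming each molecule into its saddle-point shape carries a price: the electronic distortion energy of partner B at B3LYP-D3(BJ)/def2-SVP in the gas phase, 8.5 kcal/mol, is smaller than that of partner A, 18.4 kcal/mol. Opposite these costs stands an electronic interaction energy of -18.5 kcal/mol between the two distorted partners at the transition state at B3LYP-D3(BJ)/def2-SVP in the gas phase. The computed climb first appears as a barrier of 8.5 kcal/mol above the separated molecules, in electronic energy at B3LYP-D3(BJ)/def2-SVP in the gas phase. The final number is a barrier of 29.0 kcal/mol above the separated molecules, in free energy (low modes after Grimme, 1 atm) at ωB97M-V/def2-TZVP//B3LYP-D3(BJ)/def2-SVP in the gas phase. The blind forecast of 22.0 kcal/mol for the barrier in free energy (low modes after Grimme, 1 atm) above the separated molecules at ωB97M-V/def2-TZVP//B3LYP-D3(BJ)/def2-SVP in the gas phase was 7.0 kcal/mol too low.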